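Question: which bonds change in `FC(F)(F)[C:5]#[N+:9][O-:3].O=S(=O)(c1ccc(Cl)cc1)[C:1]#[N:7]>>O=S(=O)(c1ccc(Cl)cc1)[c:1]1[o:3][n:9][c:5](C(F)(F)F)[n:7]1`, and how high is its barrier?

The step drawn here, read from left to right, is a 1,3-dipolar cycloaddition of a nitrile oxide to a nitrile.

Two bonds have to be made, C5-N7 and O3-C1, and the drawing shows none that has to be broken outright. One reactant is the nitrile oxide `[O-:3][N+:9]#[C:5]C(F)(F)F`. Its reacting unit is a line of three atoms: C5 is triple-bonded to N9, and N9 is singly bonded to O3. N9 carries a formal positive charge and O3 a formal negative charge. The only substituent on C5 is the trifluoromethyl group.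

The other reactant is the nitrile `[N:7]#[C:1]S(=O)(=O)c1ccc(Cl)cc1`. C1 is triple-bonded to N7 and singly bonded to sulfur, and N7 is terminal, with nothing on it beyond C1. The sulfur holds two oxygens, each drawn with a double bond, and a benzene ring, which carries a chlorine para to the sulfur.

The labels pair the ends of the two molecules. C5, the carbon end of the nitrile oxide, takes N7, the nitrogen of the nitrile, in the new bond C5-N7. O3, the oxygen end, takes C1, the carbon of the nitrile, in the new bond O3-C1. C5-N9 and N7-C1, triple as drawn in the reactants, stay between the same atoms, and the product draws neither as triple. N9-O3 is drawn single on both sides of the arrow. The fluorines, the chlorine and the oxygens on sulfur take no part in the bonds that change.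

New in `O=S(=O)(c1ccc(Cl)cc1)[c:1]1[n:7][c:5](C(F)(F)F)[n:9][o:3]1` is a ring of five atoms, in the sequence C1, O3, N9, C5, N7. C1 now bears the sulfonyl group, C5 keeps the trifluoromethyl group, and N9 and O3 carry no formal charge.

Both barriers count from the separated molecules, at B3LYP-D3(BJ)/def2-SVP in the gas phase, with geometries and harmonic frequencies of that level; in this class two molecules meet at the saddle point. Zero-point energy is what a molecule's vibrations keep at absolute zero; a barrier takes in its change from starting point to saddle point. In electronic energy 8.0 kcal/mol, with zero-point energy 8.5 kcal/mol: this reaction's correction comes to +0.5 kcal/mol. 56 reactions counted for the class: a median correction of +0.7 kcal/mol, four in five between +0.4 kcal/mol and +1.2 kcal/mol. For a further reaction of the class: its electronic barrier plus 0.7 kcal/mol, margin 0.5 kcal/mol: enough in at least four of five counted reactions. 8.0 kcal/mol plus 0.7 kcal/mol makes 8.7 kcal/mol; computed: 8.5 kcal/mol; the gap, 0.2 kcal/mol, lies inside the margin.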